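The forecaster thought at once of a hydrogen hopping across a diene. The starting material `c1ccc([C:5]2=[CH:9][CH:3]=[CH:8]C[CH2:1]2)nc1` has a six-membered carbon ring carrying a pyridyl group on C5. C1, the saturated neighbour of C5, bears H1. From C5 a conjugated chain runs through C9 and C3 to C8. In the product `c1ccc([C:5]2=[CH:1]C[CH2:8][CH:3]=[CH:9]2)nc1` the hydrogen sits on C8. So H1-C1 breaks and H1-C8 forms. C1-C5 rises to a double bond and C9-C3 rises to a double bond, while C5-C9 drops to a single bond and C3-C8 drops to a single bond. The pyridine ring is drawn the same on both sides.

The forecaster reasoned that the electrons of these bonds would reorganise in one closed loop. It thought the hydrogen would pass through a point roughly midway between its two carbons. The forecaster argued that the pyridyl group stays conjugated with the diene on both sides, so it should change the energy balance hardly at all. The reaction was expected to be close to thermoneutral, so the transition state should be central along the path. Both bonds to H1 were expected to be stretched by nearly equal amounts there, and the breaking one should be a shade the longer. As for the climb, the forecaster reasoned that a strong bond to hydrogen has to be given up while the two carbons stay well apart in the ring. It thought that no charge or radical character would appear for the substituent to stabilise. The pyridyl group might take a small amount off the barrier by delocalising the transition state, but the forecaster judged that it would not take part directly.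

Now to the optimised saddle point, starting with the geometry around the moving hydrogen. On the side where the new bond is made, the structure has H1-C8 at 1.51 Å at the transition state. The forecast of 1.42 Å for H1-C8 was 0.09 Å too short, which counts as a hit. On the departing side the calculation finds H1-C1 at 1.52 Å, against H1-C1 at 1.11 Å at the reactant end of the path. For this second distance, the blind forecast of 1.43 Å for H1-C1 at the transition state was 0.09 Å too short, which counts as a hit.

The motion through the saddle point comes with a single imaginary frequency of 1551i cm-1. Within that mode, H1-C8 makes up 50% of the stretching of the two forming and breaking bonds in the imaginary mode.

How far has the bonding moved at this point? A word on definitions: bond orders are Wiberg bond orders in the IAO basis and charges are IAO charges, at B3LYP-D3(BJ)/def2-SVP. The hydrogen carries an H1-C8 bond order of 0.44 at the transition state and an H1-C1 bond order of 0.43. Around the carbon chain the same analysis shows a C1-C5 bond order of 1.35, a C5-C9 bond order of 1.37 and a C3-C8 bond order of 1.37. Counted as progress, on average the two forming and breaking bonds stand at 51% of their change in bond order. On the course of the events, along the path the bonds change in one stage. That brings up the place of the saddle point on the path: the blind forecast that the transition state would be central holds: the saddle point is central.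

The charges around the transfer can be read in pairs. H1 bears 0.13 e on H1 at the reactant end of the path and 0.12 e on H1 at the transition state. C1 has -0.24 e on C1 at the reactant end of the path and -0.17 e on C1 at the transition state.

What remains is the energy. The convention is this: barriers are counted from the minimum at the reactant end of the path; unless something else is named they are given in electronic energy, in the gas phase, at ωB97X-D/def2-SVP//B3LYP-D3(BJ)/def2-SVP. The two ends of the path are linked by a reaction energy in electronic energy between the minima at the two ends of the path at ωB97X-D/def2-SVP//B3LYP-D3(BJ)/def2-SVP in the gas phase that comes to 1.5 kcal/mol. As a check on the surroundings, going from the gas phase to a conductor-like polarizable continuum model of acetonitrile at B3LYP-D3(BJ)/def2-SVP, in electronic energy, moves the barrier, counted from the reactant at its lowest located minimum, by 0.0 kcal/mol, which counts as about the same. With a different functional and basis set the computed climb is a 45.3 kcal/mol barrier in electronic energy above the minimum at the reactant end of the path at ωB97M-V/def2-TZVP//B3LYP-D3(BJ)/def2-SVP in the gas phase. The reference value for the hydrogen shift is a 45.6 kcal/mol barrier in electronic energy above the minimum at the reactant end of the path at ωB97X-D/def2-SVP//B3LYP-D3(BJ)/def2-SVP in the gas phase. The blind forecast of 37.0 kcal/mol for the barrier in electronic energy above the minimum at the reactant end of the path at ωB97X-D/def2-SVP//B3LYP-D3(BJ)/def2-SVP in the gas phase was 8.6 kcal/mol too low.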